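Look at what hangs on the reacting atoms in the drawing: `CC(C)(C)[C-:2]([N+:5]#[C:7]C)[C:8](C)=[O:6]>>CC(C)(C)[c:2]1[n:5][c:7](C)[o:6][c:8]1C`. As drawn, from left to right, this step is a ring closure of a C-acyl nitrile ylide to an oxazole.

On the left, C2 carries the formal negative charge and two carbon groups: a tert-butyl group and an acetyl group, whose carbonyl carbon is C8 and whose oxygen is O6. C2 is also bonded to N5, which carries the formal positive charge and is triple-bonded to C7. C7 bears one methyl group. C8 has a methyl group of its own beside its double bond to O6. The molecule is neutral overall, with its two formal charges on neighbouring atoms.

On the right stands a five-membered ring with no formal charges, made up of C2, N5, C7, O6 and C8 in that order. Its nitrogen and its oxygen are both bonded to C7, which bears a methyl group. The tert-butyl group stands on C2, next to N5, and the other methyl group stands on C8, next to O6.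

One bond is new: C7-O6 forms, and it closes the ring. No bond breaks. C8-O6 drops to a single bond and C2-C8 rises to a double bond. C7-N5 is drawn triple on the left and double on the right.

By reaction energy is meant the difference between the reactant and the product, each at its lowest located minimum; the comparison is of electronic energies in the gas phase; the geometries come from B3LYP-D3(BJ)/def2-SVP and stay the same at both levels. This step's reaction energy is -40.5 kcal/mol at B3LYP-D3(BJ)/def2-SVP and -38.8 kcal/mol at B3LYP-D3(BJ)/def2-TZVP: a shift of +1.7 kcal/mol. For this class (54 counted steps), the shift has its median at +2.3 kcal/mol; +1.6 kcal/mol to +3.0 kcal/mol holds eight of ten; this step is among those counted and lies inside that span. Given a further step of the class, add 2.3 kcal/mol to the value at B3LYP-D3(BJ)/def2-SVP, and the result estimates that step's reaction energy at B3LYP-D3(BJ)/def2-TZVP, usually to within 0.7 kcal/mol, that span's farthest reach from its median; it is the shift's spread that the margin measures: how near either level comes to the true value is another matter. Applied to this step, the rule turns -40.5 kcal/mol into -38.2 kcal/mol (plus 2.3 kcal/mol); the calculation at B3LYP-D3(BJ)/def2-TZVP has -38.8 kcal/mol; the difference, 0.6 kcal/mol, is inside the margin; the rule aside, 1.7 kcal/mol separates the value at B3LYP-D3(BJ)/def2-SVP from the value at B3LYP-D3(BJ)/def2-TZVP.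

How often such an estimate holds was counted on some computed cases of the class; for further cases it may hold less often.

This step's reaction energy is better taken from ωB97M-V/def2-TZVP, which on the same geometries gives -49.4 kcal/mol.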